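The bonds to be made and broken in `C[C:9](C)=[O+:2][O-:5].Fc1cc(F)cc(C[SH:7])c1>>C[C:9](C)([O:2][OH:5])[S:7]Cc1cc(F)cc(F)c1` are these: C9-S7 and O5-H7 form, and S7-H7 breaks. The step drawn here, read from left to right, is an addition of the S-H bond of a single thiol molecule across a carbonyl oxide, computed in the gas phase. The left side holds two molecules. In the carbonyl oxide, C9 carries two methyl groups and is drawn with a double bond to O2; O2 bears a formal positive charge and the terminal O5 a formal negative charge. The thiol is a benzyl thiol: S7 stands on a methylene group attached to a benzene ring, and H7 is bonded to S7. That ring carries two fluorine atoms, both meta to the methylene group and meta to each other. The right side holds one molecule, with no formal charge on any atom as drawn. The new C9-S7 bond links the carbon of the carbonyl oxide to the sulfur of the thiol, and S7 ends as a thioether sulfur between C9 and the methylene group. C9-O2 drops to a single bond, which leaves C9 a saturated carbon with sulfur and oxygen both attached to it. O5 is a terminal oxygen on the left; on the right, the new O5-H7 bond makes O2, O5 and H7 a hydroperoxide group on C9. Both reaction energies are differences between the separate, relaxed molecules of the two sides, product side less reactant side; throughout this class two molecules become one; the geometries, the harmonic frequencies and the energies all come from one level, B3LYP-D3(BJ)/def2-SVP in the gas phase; the free energies refer to 298.15 K and to ideal gases at 1 atm each; by the entropy term is meant minus the temperature times the step's change of entropy: plus where entropy falls, minus where it rises. This step's reaction energy: -42.1 kcal/mol in electronic energy, -24.6 kcal/mol in free energy; the correction is +17.5 kcal/mol. The entropy term, taken alone, is +13.7 kcal/mol: joining two molecules into one turns translation and rotation into vibration; beside the entropy term stands +3.8 kcal/mol of zero-point energy and thermal enthalpy. Whatever the class, over 30,148 computed steps in which two molecules become one, the largest with 28 non-hydrogen atoms, the median of the corrections is +18.1 kcal/mol and four in five fall between +16.0 kcal/mol and +19.8 kcal/mol; where no class is known, the rule by the count of molecules serves: add 18.1 kcal/mol to the electronic reaction energy and keep a margin of 2.1 kcal/mol. That margin comes from the classes counted, most of them cycloadditions, and does not hold for every class: many steps that join two molecules add only about 15 kcal/mol. Narrowed to this class (92 counted steps) the median correction is +17.8 kcal/mol and four in five fall between +17.0 kcal/mol and +19.1 kcal/mol; this step lies inside that range. The class's own rule puts the reaction energy in free energy of a further step of the class at its electronic reaction energy plus 17.8 kcal/mol, margin 1.3 kcal/mol, that range's farthest reach from its median, which covers at least four in five of the counted steps; the two margins come from how far the corrections scatter; the error of the level itself is in neither. The rule by the count of molecules, worked on this step, gives -24.0 kcal/mol where the calculation has -24.6 kcal/mol: 0.6 kcal/mol apart, inside that rule's margin of 2.1 kcal/mol. The class's rule on this step: -42.1 kcal/mol plus 17.8 kcal/mol gives -24.3 kcal/mol, which lies 0.3 kcal/mol from the computed -24.6 kcal/mol, inside the class's margin of 1.3 kcal/mol; of the two the class's rule lands nearer.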